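Which bonds change in `CCO[C:5](=O)[O:7]/[CH:2]=[CH:9]\[CH:8]=[N:1]\C>>CCO[C:5](=O)[N:1](C)/[CH:8]=[CH:9]\[CH:2]=[O:7]`, and what margin does this step's barrier leave for a further step of its class?

As drawn, from left to right, this step is a 1,5-shift of an acyl group from oxygen to nitrogen.

The bond N1-C5 has to form and the bond O7-C5 has to break. The reactant is an ethyl carbonate of an enol: C5 carries a doubly bonded oxygen, an ethoxy group and O7, and O7 is bonded to C2. C2 is joined by a double bond to C9, and C9 by a single bond to C8, which carries N1 through a double bond. N1 is an imine nitrogen with a methyl group, and it has no bond to C5 in the reactant. As drawn, O7 and C8 stand cis on the double bond between C2 and C9, and the methyl group on N1 stands trans to C9. The product is a carbamate: N1 carries C5, the methyl group and C8. The chain between O7 and N1 changes its bonds as well: C2-O7 rises to a double bond, making an aldehyde at C2; C9-C2 drops to a single bond; C8-C9 rises to a double bond; N1-C8 drops to a single bond. In the product, N1 and C2 stand cis on the double bond between C8 and C9.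

Every barrier here is an electronic energy at B3LYP-D3(BJ)/def2-SVP; a barrier is counted from the reactant at its lowest located minimum; the geometries are those optimised in the gas phase, and a solvent model enters by single-point energies on them. This step's barrier stands at 14.0 kcal/mol in the gas phase and at 12.7 kcal/mol in a conductor-like polarizable continuum model of toluene, and the shift is -1.3 kcal/mol. Taking the 155 counted steps of the class together, the same change of medium shifts the barrier by -0.9 kcal/mol in the median, and by -1.5 kcal/mol to -0.2 kcal/mol in eight of ten; this step is one of the counted; it lies within that span. If a further step of this class is in question, the class's rule gives that step's barrier in the conductor-like model of toluene as the one in the gas phase less 0.9 kcal/mol, the margin being 0.7 kcal/mol, the farthest that the span runs from its median; the margin tells how well the one medium's barrier can stand in for the other's, nothing on the continuum model's accuracy; the margin of this class is larger than half of its median shift (0.7 kcal/mol against 0.9 kcal/mol): in eight of ten counted steps the barrier shifts the same way, by -1.5 kcal/mol at one end and -0.2 kcal/mol at the other. Carried out on this step, the rule gives 14.0 kcal/mol less 0.9 kcal/mol, that is 13.1 kcal/mol; computed in the conductor-like model of toluene, the barrier is 12.7 kcal/mol; the two lie 0.4 kcal/mol apart, inside the margin; had nothing been taken off, 1.3 kcal/mol would lie between the two.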